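Two bonds have to break in `CC(=O)O[C:9]1=[CH:2][CH2:5][C:1](=O)[O:7][C@H:4]1C>>CC(=O)O/[C:9]([CH:2]=[CH2:5])=[CH:4]/C.O=[C:1]=[O:7]`: C1-C5 and C4-O7. The step drawn here, read from left to right, is a retro-hetero-Diels-Alder loss of carbon dioxide from a 3,6-dihydro-2-pyranone to a diene.

What are you looking at on the left? One molecule, built on a six-membered ring whose atoms run C1, C5, C2, C9, C4, O7 and back to C1. C1 is the carbonyl carbon of a cyclic ester: it bears a doubly bonded oxygen outside the ring and is joined to the ring oxygen O7. Beside C1 stands C5, a methylene carbon with two hydrogens. Then comes C2, which bears one hydrogen and is doubly bonded to C9. C9 bears the acetoxy group through that group's oxygen. C4 stands between C9 and O7; it bears a methyl group and one hydrogen, and it is the stereocentre of the molecule, drawn with a defined configuration.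

Does any bond have to form between atoms that start apart? None does. Each bond that gains order joins two atoms already bonded in the ring.

What becomes of C1 and O7? They stay bonded and depart as one unit. C1-O7 rises to a double bond, and C1 now bears two doubly bonded oxygens: this is the carbon dioxide.

And the four carbons left behind? C2-C5 rises to a double bond, C4-C9 rises to a double bond, and C2-C9 drops to a single bond. The ring is gone. What stands in its place is an open chain with double, single and double bonds in turn along C5, C2, C9 and C4. C5 is now a methylene end, and C4 is no longer a stereocentre. The acetoxy group and the methyl group appear on both sides with their own bonds unchanged.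

Both barriers count from the reactant at its lowest located minimum, at B3LYP-D3(BJ)/def2-SVP, with geometries and harmonic frequencies of that level, as an ideal gas at 298.15 K and 1 atm; in this class one molecule passes through the saddle point. A Gibbs free energy of activation adds to the electronic barrier the changes in zero-point energy, thermal enthalpy and, times minus the temperature, entropy. The barrier goes from 42.8 kcal/mol in electronic energy to 40.2 kcal/mol in free energy: by -2.6 kcal/mol. Four in five of 491 counted reactions of the class show a correction from -2.9 kcal/mol to -1.4 kcal/mol, median -2.2 kcal/mol; here it lies inside that range. A margin of 0.8 kcal/mol around the electronic barrier less 2.2 kcal/mol took in at least four in five of these reactions: keep it for a further reaction. What the median correction gives here, 40.6 kcal/mol, misses the computed 40.2 kcal/mol by 0.4 kcal/mol: inside the margin.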